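For the step `CC(C)([Si](C)(C)C)[CH:5]=[O+:7][BH3-:1]>>CC(C)([Si](C)(C)C)[CH2:5][O:7][BH2:1]`, how high is the barrier, how long are the two bonds to the moving hydrogen H1 at the transition state, and how far has the step come at that point?

The forecaster pictured a complex with O7 bound to B1 through a lone pair of oxygen. It reasoned that C5 would already be strongly electrophilic in such a complex. The forecaster argued that a weak B1-H1 bond and a carbonyl pi bond would give way to a strong carbon-hydrogen bond and a strong boron-oxygen bond. It concluded that the step should run strongly downhill. The forecaster judged the group on C5 to act mainly through its size. That group should stand clear of the moving hydrogen and should slow the transfer only slightly. The forecaster assumed that the geometry of an internal transfer would cost some energy and keep the barrier from vanishing. It expected a low barrier all the same from a complex organised in advance and a strong drive. A step this far downhill should pass an early transition state. At that point B1-H1 should be stretched only modestly from its normal length, and H1-C5 should still be long, well above its final value.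

Now the structures as drawn. In the reactant, C5 carries one hydrogen and a quaternary carbon bearing two methyl groups and a trimethylsilyl group, and C5 is double-bonded to O7. O7 has a positive formal charge and B1 a negative one, and B1 holds three hydrogens, H1 among them. In the product, C5 carries two hydrogens, the former H1 being one of them, O7 is singly bound to C5 and to B1, and B1 holds two hydrogens, with no formal charge on O7 or B1. Between these two drawings H1-C5 forms, B1-H1 breaks, and C5-O7 drops to a single bond. The step drawn here, read from left to right, is a hydride shift from boron to carbon in the Lewis adduct of a borane and a carbonyl compound.

What does the path look like? The path runs in two stages through a single transition state, with no minimum between them.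

A word on the energies: unless the sentence names something else, read every energy as electronic energy at ωB97M-V/def2-TZVP on geometries from B3LYP-D3(BJ)/def2-SVP in the gas phase and every barrier as measured from the minimum at the reactant end of the path.

The next question is the surrounding medium. Going from the gas phase to a conductor-like polarizable continuum model of toluene at B3LYP-D3(BJ)/def2-SVP, in electronic energy, raises the barrier, counted from the reactant at its lowest located minimum, by 1.5 kcal/mol, and going from the gas phase to the SMD (solvation model based on density) continuum model of toluene at B3LYP-D3(BJ)/def2-SVP, in electronic energy, raises the barrier, counted from the reactant at its lowest located minimum, by 1.4 kcal/mol. Going from the gas phase to a conductor-like polarizable continuum model of acetonitrile at B3LYP-D3(BJ)/def2-SVP, in electronic energy, raises the barrier, counted from the reactant at its lowest located minimum, by 2.7 kcal/mol, and going from the gas phase to the SMD (solvation model based on density) continuum model of acetonitrile at B3LYP-D3(BJ)/def2-SVP, in electronic energy, raises the barrier, counted from the reactant at its lowest located minimum, by 3.1 kcal/mol.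

Now the height of the climb itself. Level after level on the same structures (the saddle point and the minima on both sides, from B3LYP-D3(BJ)/def2-SVP), the barrier in electronic energy above the minimum at the reactant end of the path in the gas phase reads 14.9 kcal/mol at B3LYP-D3(BJ)/def2-SVP, 15.0 kcal/mol at B3LYP/6-31G(d), 14.5 kcal/mol at B3LYP-D3(BJ)/6-31G(d), 13.5 kcal/mol at M06-2X/6-31G(d) and 13.2 kcal/mol at ωB97M-V/def2-TZVP. The blind forecast of 9.0 kcal/mol for the barrier in electronic energy above the minimum at the reactant end of the path at ωB97M-V/def2-TZVP//B3LYP-D3(BJ)/def2-SVP in the gas phase was 4.2 kcal/mol too low. The energy change of the whole step comes to a reaction energy of -32.5 kcal/mol at ωB97M-V/def2-TZVP//B3LYP-D3(BJ)/def2-SVP in the gas phase, in electronic energy, between the minima at the two ends of the path.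

The geometry comes next, beginning with the bond that breaks. The optimised reactant has a B1-H1 distance of 1.22 Å at the reactant end of the path, and the saddle point has a B1-H1 distance of 1.25 Å at the transition state. The forecast of 1.34 Å for B1-H1 was 0.09 Å too long, which counts as a hit.

On the forming side, the optimised product has an H1-C5 distance of 1.11 Å at the product end of the path, and the saddle point has an H1-C5 distance of 2.05 Å at the transition state. The forecast of 1.50 Å for H1-C5 was 0.55 Å too short.

Electron distribution is the remaining matter, and one convention belongs to it: by bond order is meant the Wiberg bond order in the IAO basis, by charge the IAO charge, at B3LYP-D3(BJ)/def2-SVP. The three atoms at the centre of the shift start with -0.26 e on B1 at the reactant end of the path, -0.03 e on H1 and 0.26 e on C5. The saddle point has -0.20 e on B1 at the transition state, -0.03 e on H1 and 0.30 e on C5.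

How far have the bonds come at the transition state? The moving hydrogen has a bond order of 0.07 for H1-C5 and a bond order of 0.86 for B1-H1. Around oxygen, the calculation has a bond order of 1.41 for C5-O7 and a bond order of 0.59 for B1-O7. H1-C5 has made 6% of its change in bond order, and B1-H1 has made 12% of its change in bond order. The two forming and breaking bonds have made 9% of their change in bond order on average. The blind forecast that the transition state would be early holds: the transition state is early.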